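A: Look at what sits on the reacting atoms in `C[C:8](C)(/[CH:3]=[CH:1]/c1cccc([N+](=O)[O-])c1)[O:9][C:7]#[N:6]>>C[C:8](C)=[CH:3][C@H:1](c1cccc([N+](=O)[O-])c1)[N:6]=[C:7]=[O:9]`. C8 carries two methyl groups and O9, C3 carries one hydrogen, and C1 carries one hydrogen and an aryl ring with a nitro group in the meta position. O9 links C8 to the cyano group, which is C7 and N6.

B: Which bonds have to change?

A: N6-C1 forms and O9-C8 breaks. C3-C1 drops to a single bond, C8-C3 rises to a double bond, and C7-O9 rises to a double bond as well. N6-C7 is drawn triple on the left and double on the right. At the transition state the reacting atoms form a ring of six atoms: C8, O9, C7, N6, C1 and C3. The step drawn here, read from left to right, is a [3,3]-sigmatropic rearrangement of an allylic cyanate or thiocyanate to an isocyanate or isothiocyanate.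

B: What would one expect for the energies, from the structures alone?

A: The forecaster reasoned that the carbon-oxygen bond at C8 should be weak because C8 is tertiary. It expected the two methyl groups to stabilise a partial positive charge at C8. The benzylic position of C1 should help through the aryl ring. The meta nitro group should blunt that help slightly. The forecaster concluded that the tertiary carbon and the heteroatom polarity should ease the barrier. For the overall energy, it reasoned that the isocyanate should be the stabler linkage and that the reaction should release energy. Loss of the aryl conjugation should offset part of that release.

B: How high is the climb, then, and counted from where?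

A: Unless something else is named, barriers are counted from the reactant at its lowest located minimum and given in electronic energy, in the gas phase, at ωB97M-V/def2-TZVP//B3LYP-D3(BJ)/def2-SVP. On that count the calculation arrives at a 14.9 kcal/mol barrier in electronic energy above the reactant at its lowest located minimum at ωB97M-V/def2-TZVP//B3LYP-D3(BJ)/def2-SVP in the gas phase. The blind forecast of 19.0 kcal/mol for the barrier in electronic energy above the reactant at its lowest located minimum at ωB97M-V/def2-TZVP//B3LYP-D3(BJ)/def2-SVP in the gas phase lies 4.1 kcal/mol over the calculated value.

B: Is there a second starting point?

A: The minimum at the reactant end of the path is one, and from it the count comes to a 14.9 kcal/mol barrier in electronic energy above the minimum at the reactant end of the path at ωB97M-V/def2-TZVP//B3LYP-D3(BJ)/def2-SVP in the gas phase.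

B: What happens if the geometries stay and the method changes?

A: With the saddle point and the minima on both sides kept as optimised at B3LYP-D3(BJ)/def2-SVP, the barrier in electronic energy above the reactant at its lowest located minimum in the gas phase comes to 8.9 kcal/mol at B3LYP-D3(BJ)/def2-SVP, 19.2 kcal/mol at M06-2X/6-31G(d), 17.2 kcal/mol at M06-2X/def2-TZVP, 16.1 kcal/mol at ωB97X-D/def2-SVP and 14.9 kcal/mol at ωB97M-V/def2-TZVP.

B: How far does each of those sit from the geometry's own level?

A: Set against B3LYP-D3(BJ)/def2-SVP, M06-2X/6-31G(d)//B3LYP-D3(BJ)/def2-SVP raises the barrier, counted from the reactant at its lowest located minimum, by 10.3 kcal/mol; both barriers are in electronic energy in the gas phase. With the larger basis, set against B3LYP-D3(BJ)/def2-SVP, M06-2X/def2-TZVP//B3LYP-D3(BJ)/def2-SVP raises the barrier, counted from the reactant at its lowest located minimum, by 8.3 kcal/mol; both barriers are in electronic energy in the gas phase. Then, set against B3LYP-D3(BJ)/def2-SVP, ωB97X-D/def2-SVP//B3LYP-D3(BJ)/def2-SVP raises the barrier, counted from the reactant at its lowest located minimum, by 7.2 kcal/mol; both barriers are in electronic energy in the gas phase.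

B: And a polar or an apolar continuum around the molecule?

A: Going from the gas phase to a conductor-like polarizable continuum model of acetonitrile at B3LYP-D3(BJ)/def2-SVP, in electronic energy, lowers the barrier, counted from the reactant at its lowest located minimum, by 1.6 kcal/mol. Next, going from the gas phase to the SMD (solvation model based on density) continuum model of acetonitrile at B3LYP-D3(BJ)/def2-SVP, in electronic energy, lowers the barrier, counted from the reactant at its lowest located minimum, by 2.1 kcal/mol. For the apolar case, going from the gas phase to a conductor-like polarizable continuum model of toluene at B3LYP-D3(BJ)/def2-SVP, in electronic energy, moves the barrier, counted from the reactant at its lowest located minimum, by 0.8 kcal/mol: the two values count as about the same. Then, going from the gas phase to the SMD (solvation model based on density) continuum model of toluene at B3LYP-D3(BJ)/def2-SVP, in electronic energy, moves the barrier, counted from the reactant at its lowest located minimum, by 1.0 kcal/mol: the two values count as about the same.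

B: Where does the step lead?

A: The step shows a reaction energy that comes to -21.4 kcal/mol in electronic energy between the minima at the two ends of the path at ωB97M-V/def2-TZVP//B3LYP-D3(BJ)/def2-SVP in the gas phase. It also shows a reaction energy that comes to -21.4 kcal/mol in electronic energy between the reactant and the product, each at its lowest located minimum at ωB97M-V/def2-TZVP//B3LYP-D3(BJ)/def2-SVP in the gas phase. The calculation adds a reaction energy that comes to -25.2 kcal/mol in electronic energy between the minima at the two ends of the path at B3LYP-D3(BJ)/def2-SVP in the gas phase. The blind forecast of -22.0 kcal/mol for the reaction energy in electronic energy between the reactant and the product, each at its lowest located minimum at ωB97M-V/def2-TZVP//B3LYP-D3(BJ)/def2-SVP in the gas phase lies 0.6 kcal/mol under the calculated value and counts as a hit.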